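`C=C(C)[C@@H]1CC[C@]2(C)CC[C:4](=[O:3])[C@H](C)[C@]2(O)C1.[IrH+:6]<-1<-2<-3<-45(<-[cH]6[cH]4[cH]3[cH-]1[cH]62)<-[NH:1](CC[O:5]5)C>>C=C(C)[C@@H]1CC[C@]2(C)CC[C@H:4]([OH:3])[C@H](C)[C@]2(O)C1.[Ir+:6]<-1<-2<-3<-45([N:1](CC[O:5]5)C)<-[cH]5[cH]4[cH]1[cH]2[cH-]53`

Beginning at the isopropenyl group, the drawing enters a decalin skeleton at a ring carbon, and one methylene group further on stands a ring-fusion carbon bearing a hydroxyl group. The other ring-fusion carbon bears an angular methyl group. In the second ring, the carbon next to the hydroxyl-bearing carbon carries a methyl group, and beside it stands the ketone carbon C4 with its oxygen O3. Across the dot of the drawing lies the other partner, and its chain leads to the metal. A methyl group and H1 sit on N1, and a two-carbon chain runs from N1 to O5, which closes a ring through Ir6. The hydride H6 also sits on Ir6. In the starting complex Ir6 carries cyclopentadienyl and an amino alkoxide. Energies and coordinates were taken from the neural network potential OrbMol v2. The charges drawn on the metal and on its ring cancel, and the complex is neutral. The step is the reduction of a carbonyl group by an iridium hydride and the amine bound beside it. By the drawing, C4-H6 and O3-H1 form while Ir6-H6 and N1-H1 break. The two drawn molecules lie together as one complex at the start and at the end. On the far side of the drawing, the ketone has become a secondary alcohol, and C4 has become a stereocentre.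

The drawing leaves several questions open. Do H6 and H1 travel in one motion, and how far has each gone at the saddle point? Do the moving hydrogens stand in line with the atoms that give and take them? Does the link between O3 and C4 already resemble that of an alcohol there? What happens to the links from Ir6 to N1 and O5?

Ir6-H6 moves from 1.59 Å before the step to 1.85 Å at the transition state. Before the step N1-H1 is 1.02 Å, at the transition state 1.22 Å. At the transition state the hydride lies nearer to carbon than to the metal but still bridges both, and the proton is on the move. At the transition state C4-H6 is 1.24 Å, after the step 1.10 Å. After the step O3-H1 stands at 0.97 Å. No length is given for O3-H1 in the transition state, where the method is less sure. The angle Ir6-H6-C4 measures 145° in the transition state. The angle N1-H1-O3 measures 168° in the transition state. At the transition state O3-C4 is 1.33 Å; it is 1.22 Å before the step and 1.43 Å after the step. Ir6-N1 comes to 2.08 Å at the transition state, against 2.14 Å before the step and 1.93 Å after the step. Before the step Ir6-O5 is 2.04 Å, at the transition state 2.00 Å, after the step 1.96 Å.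

How steep is the climb, and does the step run uphill? OrbMol v2 imitates ωB97M-V/def2-TZVPD; a small network trained at this level on similar steps corrected the electronic energies. The electronic energies hold no zero-point energy, and a hydrogen moves in this step. The scale is gas-phase electronic energy, from the starting minimum. The step climbs a 20.4 kcal/mol barrier. The start is one located arrangement of the partners, in one conformer, which need not be the lowest. Counted from the start, the final form is 4.5 kcal/mol higher. The final form then faces a barrier that comes to 15.9 kcal/mol for the way back. This is one step of the cycle, from a complex taken as formed.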